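The reactant `[CH3:1][N:4]1CC[C:6]1=[O:5]` is a ring of four atoms: two methylene groups, the nitrogen N4 and the carbonyl carbon C6. N4 carries the methyl group, whose carbon is C1. C6 carries the carbonyl oxygen O5, which stands outside the ring. In the product `[CH3:1][O:5][C:6]1=[N:4]CC1` the same ring is there, but the methyl group now sits on O5.

Which bonds have to change for that? The labelled reaction is `C1C[N:4]([CH3:1])[C:6]1=[O:5]>>C1C[N:4]=[C:6]1[O:5][CH3:1]`. C1-N4 breaks and C1-O5 forms. As drawn, N4-C6 rises to a double bond and C6-O5 drops to a single bond. N4 and O5 are both bonded to C6, so the reacting atoms C1, N4, C6 and O5 close a ring of four atoms at the transition state.

What would one expect from the structures alone? The forecaster pictured the methyl carbon passing over the unit of nitrogen, carbon and oxygen while partly bonded to both heteroatoms. The forecaster judged the orbital topology of such a shift to be unfavourable, and it reasoned that the barrier should be very high. The forecaster thought that the bond to nitrogen would have to stretch before the bond to oxygen could begin to form, so the breaking was expected to come earlier than the forming. The forecaster assumed the product to be the less stable partner, and it concluded that the transition state should be late. With one migrating group and no intermediate, the path was expected to run in one stage.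

Two conventions are needed for the walk along the path. For the energies, what follows is electronic energy at B3LYP-D3(BJ)/def2-SVP in the gas phase wherever nothing else is named, with each barrier counted from the minimum at the reactant end of the path. For the bonds, the bond orders are of Wiberg's kind, in the IAO basis.

Where does the methyl carbon stand near the reactant end? The two distances from C1 are the thing to look at: at 4% of the stretch of the path in which the bonds change the electronic energy at B3LYP-D3(BJ)/def2-SVP in the gas phase is 38.1 kcal/mol above the minimum at the reactant end of the path, with C1-O5 at 2.51 Å (bond order 0.02), C1-N4 at 1.69 Å (0.90).

Where does the top of the path lie? In the calculation the transition state comes at 55% of the stretch of the path in which the bonds change. On that position, the blind forecast that the transition state would be late does not hold: judged by how far the bond changes have come, the transition state is central.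

How high is the top? The climb comes out as a barrier of 85.4 kcal/mol in electronic energy above the minimum at the reactant end of the path at B3LYP-D3(BJ)/def2-SVP in the gas phase. A second energy on the same geometry gives a barrier of 85.8 kcal/mol in electronic energy above the minimum at the reactant end of the path at ωB97M-V/def2-TZVP//B3LYP-D3(BJ)/def2-SVP in the gas phase. Regarding the height, the blind forecast of 65.0 kcal/mol for the barrier in electronic energy above the minimum at the reactant end of the path at B3LYP-D3(BJ)/def2-SVP in the gas phase lies 20.4 kcal/mol under the calculated value.

How do the two bonds to C1 compare at the top? There C1-N4 is further along than C1-O5 at the transition state. Along the path, C1-N4 is half changed at 49% of the stretch of the path in which the bonds change, and C1-O5 is half changed at 60% of that stretch. As to the sequence, the blind forecast that C1-N4 would change before C1-O5 along the path has the numbers leaning in its favour: they put C1-N4 ahead, though not by enough on every measure for a firm call.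

What does the molecule look like beyond the top, on the way to the product? Again the two distances from C1 tell where the methyl group is: at 74% of the stretch of the path in which the bonds change the electronic energy at B3LYP-D3(BJ)/def2-SVP in the gas phase is 74.1 kcal/mol above the minimum at the reactant end of the path, with C1-O5 at 1.96 Å (bond order 0.68), C1-N4 at 2.40 Å (0.14).

Does anything interrupt the path between its two ends? The blind forecast that the path would run in one stage holds: the path has a single stage.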